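A: Which groups sit next to the metal in this step?

`[Rh+2:4]<-1<-2<-3<-4(<-[n:2]5c6n(c(=O)cc5-c5[cH:3]c(c(c(OC)c5)OC)OC)cccc6)([O:6]C(C)=[O:5])<-[cH]5[cH-]4[cH]1[cH]2[cH]35>>[Rh+2:4]<-1<-2<-3<-4<-5(<-[O:6]=C([OH:5])C)(<-[cH-]6[cH]4[cH]3[cH]1[cH]62)[c:3]1c(c(OC)c(OC)cc1-c1cc(n2c(cccc2)[n:2]15)=O)OC`

B: At the start Rh4 holds cyclopentadienyl and acetate. N2, a ring nitrogen of the fused heterocycle, also holds Rh4, and that heterocycle carries an aryl ring with methoxy groups. The acetate holds the metal through O6, and O5 stays free. At the start C3 is within reach of Rh4, a contact that is not drawn. Opening the carboxylate chelate comes before this step and is not in the barrier.

A: What takes place from there?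

B: What happens here is a carbon-hydrogen cleavage at rhodium in which a bound carboxylate takes the hydrogen. In the drawing Rh4-C3 and H3-O5 form while C3-H3 breaks. In the end structure, acetic acid stays on Rh4 through O6, and a five-membered ring contains Rh4, N2 and C3.

A: Where do the figures come from?

B: A neural network potential named OrbMol v2 gave the energies and geometries. The system holds a single positive charge overall, and no counterion was included.

A: The forecaster saw the drawing, the kind of step and a note on the starting form, and no number.

B: The forecaster read the metal as a cationic rhodium centre under a bare cyclopentadienyl ring, less crowded and less electron-rich than a permethylated one, and judged that it held the arene firmly and acted as a good electrophile. It took N2 as the anchor of the aryl group, with closure at C3 giving a five-membered metallacycle of little strain, though the fused ring beside N2 added some crowding. It saw O5 free to swing toward H3 through a six-membered arrangement, and it reasoned that the existing contact at C3 had paid for much of the reorganisation, leaving mainly the stretch of C3-H3 and the turn of the aryl group toward the plane of the heterocycle. It counted the methoxy groups as help for electrophilic attack at C3, with only mild pressure from the one beside C3, and settled on a modest barrier. It then weighed a strong rhodium-oxygen bond and a carbon-hydrogen bond against a rhodium-aryl bond and an oxygen-hydrogen bond, with the acid held through its carbonyl oxygen, and judged the step near thermoneutral, perhaps a touch uphill. At the saddle point it pictured the bond from Rh4 to C3 almost fully formed and the hydrogen roughly midway between C3 and O5.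

A: What stands behind the calculated energies?

B: OrbMol v2 aims to copy ωB97M-V/def2-TZVPD; a small network taught at that level on like steps corrected the electronic energies. The electronic energies hold no zero-point energy, and a hydrogen moves in this step. Gas-phase electronic energy is meant, measured from the first minimum. The step crosses a 4.3 kcal/mol barrier. The path was traced from one initial conformer. For the barrier the guess was 12.5 kcal/mol, 8.2 kcal/mol too high. The step ends 11.3 kcal/mol below its start, and the saddle point then asks 15.6 kcal/mol for the reverse step. For end minus start the guess came to 1.0 kcal/mol, 12.3 kcal/mol too high.

A: How far has the carbon come to the metal?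

B: Rh4-C3 passes from 2.33 Å at the start to 2.14 Å at the saddle and to 2.03 Å at the end. The forecast of 2.19 Å for Rh4-C3 at the transition state proved 0.05 Å too long.

A: And the hydrogen in transit?

B: C3-H3 goes from 1.09 Å at the start to 1.26 Å in the transition structure. On C3-H3 in the transition structure the forecaster said 1.35 Å, which is 0.09 Å too long. H3-O5 moves from 1.38 Å at the saddle point to 0.99 Å at the end. At the transition state the angle C3-H3-O5 comes to 176°.

A: What do the other atoms on Rh4 do?

B: Rh4-N2 is 2.11 Å at the start, 2.10 Å in the transition structure and 2.09 Å at the end. Rh4-O6 runs from 2.04 Å through 2.08 Å in the transition state to 2.15 Å. The angle N2-Rh4-C3 runs from 77° in the transition structure to 78° at the end. The angle O6-Rh4-C3 measures 97° in the transition structure.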